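Methoxy member, then 2-furyl member: `[CH:6]#[N+:5][O-:2].CO/[CH:9]=[CH:7]/C=O>>CO[C@H:9]1[O:2][N:5]=[CH:6][C@@H:7]1C=O` and `[CH:6]#[N+:5][O-:2].O=C/[CH:7]=[CH:9]/c1ccco1>>O=C[C@H:7]1[CH:6]=[N:5][O:2][C@@H:9]1c1ccco1`.

The two reactions drawn here belong to one class: read from left to right, each is a 1,3-dipolar cycloaddition of a nitrile oxide to an alkene.

Same in the methoxy member and the 2-furyl member: the nitrile oxide `[CH:6]#[N+:5][O-:2]`, where C6 carries one hydrogen and a triple bond to N5, and N5 is bonded to O2, with a formal plus on N5 and a formal minus on O2. Also the same: the alkene has a double bond C7-C9 and a formyl group on C7. In both reactions, C6-C7 forms and O2-C9 forms, two new bonds that close a five-membered ring of O2, N5, C6, C7 and C9. C7-C9 drops to a single bond, and C6-N5 drops to a double bond. As drawn, no bond breaks outright.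

One thing differs: the group on C9. The methoxy member has a methoxy group there, attached through its oxygen. The 2-furyl member has a furan ring there, attached through the ring carbon next to the ring oxygen. Either way, the group sits directly on a reacting atom, one that takes a new bond to O2. Each product is a dihydroisoxazole, with the formyl group on C7 and the group that varies on C9.

Either member's barrier starts from the separated molecules; each structure is the one optimised in the gas phase, and the solvent model is laid on it by a single point; the kind of energy and the level stay the same throughout: electronic energy, at B3LYP-D3(BJ)/def2-SVP; gaps of 1.0 kcal/mol or less are left uncalled.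

The methoxy member comes to a barrier of 10.0 kcal/mol in the gas phase, the 2-furyl member to one of 9.0 kcal/mol: 1.0 kcal/mol apart, and so too close to call.

In a conductor-like polarizable continuum model of toluene one finds a barrier of 11.3 kcal/mol for the methoxy member and of 10.2 kcal/mol for the 2-furyl member; the gap is 1.1 kcal/mol, and the lower barrier is the 2-furyl member's.

Set against the gas phase, the conductor-like model of toluene moves the methoxy member's barrier by +1.3 kcal/mol and the 2-furyl member's by +1.2 kcal/mol; taken as the 2-furyl member's barrier less the methoxy member's, the gap is -1.0 kcal/mol in the gas phase and -1.1 kcal/mol in the conductor-like model of toluene, a move of 0.1 kcal/mol.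

Among 781 counted pairs that 884 reactions of the class form, the same change of medium moves a barrier by 0.9 kcal/mol in the median and a pair's gap by 0.2 kcal/mol, sizes without sign; eight of ten gaps move by 0.4 kcal/mol or less; the order that is called in the gas phase, in 445 pairs, stands in the conductor-like model of toluene in 420, is turned round in none and is too close to call in 25; the count holds this pair too.

As for a further pair of this class, what the gap is in the gas phase serves as the estimate in the conductor-like model of toluene, and 0.4 kcal/mol is what eight of ten keep within; a single barrier is another matter: its median move, 0.9 kcal/mol, is at least twice the gap's, 0.2 kcal/mol; the 0.4 kcal/mol comes from the spread of the gaps' moves and holds nothing of the error of the continuum model.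

For this pair the gap's move is 0.1 kcal/mol: within the 0.4 kcal/mol of eight in ten; and an order that cannot be called in the gas phase is called in the conductor-like model of toluene: the lower barrier is the 2-furyl member's.

How often such an estimate holds was counted on some computed cases of the class; for further cases it may hold less often.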